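The forecaster had only the drawn structures, the two bonds that change, the method and the medium. It had no energy, no distance and no charge from the calculation. The starting material is `OCC#C[C@H]1[CH2:4][NH:8]1`, a three-membered ring of two carbons and one nitrogen, with an alkyne arm ending in a hydroxymethyl group on one of the ring carbons. The other ring carbon, C4, carries only hydrogens and is bonded directly to the ring nitrogen N8. In the step `OCC#C[C@@H]1[NH:8][CH2:4]1>>OCC#C[C@@H]1[NH2+:8][CH-:4]1` one of those hydrogens, H4, moves from carbon to nitrogen. C4-H4 breaks. N8-H4 forms. The product `OCC#C[C@H]1[CH-:4][NH2+:8]1` is drawn with a negative formal charge on C4 and a positive one on N8, and the ring stays closed. The three reacting atoms, C4, H4 and N8, make a ring of three at the transition state.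

The forecaster reasoned that the alkyne arm would be a bystander. It argued that a hydrogen passing between two directly bonded atoms would have to go through a tight three-centre arrangement, so that both partial bonds should be poor. The forecaster also thought that the charge-separated product would lie high in energy, since nothing around it would spread out the negative charge on C4. From these two points it expected a costly climb. It further expected a saddle point that would look like the product side, with H4 already handed over to N8 for the greater part. The carbon-hydrogen contact should then be stretched, and the nitrogen-hydrogen contact should be close to its final length.

Now the geometry from the calculation. The hydrogen starts with C4-H4 measuring 1.10 Å at the reactant end of the path. At the saddle point the calculation gives 1.18 Å for N8-H4 and 1.39 Å for C4-H4 at the transition state. Once the shift is over, the calculation gives N8-H4 measuring 1.02 Å at the product end of the path. As for the course of the shift, the path has a single stage.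

How much bonding is left on each side of the hydrogen at the top? A word on terms: by bond order is meant the Wiberg bond order in the IAO basis, by charge the IAO charge, at B3LYP-D3(BJ)/def2-SVP. The calculation gives a bond order of 0.54 for N8-H4 at the transition state and a bond order of 0.38 for C4-H4. In terms of progress, on average the two forming and breaking bonds stand at 61% of their change in bond order, and the calculation gives a synchronicity of 0.98 at the transition state.

The charges tell where the electrons sit while the hydrogen is in transit. The carbon begins with -0.15 e on C4 at the reactant end of the path, the hydrogen with 0.13 e on H4, the nitrogen with -0.40 e on N8. At the top the calculation puts -0.33 e on C4 at the transition state, 0.25 e on H4 and -0.40 e on N8.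

That leaves the cost. On the convention for the energies: what follows is electronic energy at ωB97M-V/def2-TZVP on geometries from B3LYP-D3(BJ)/def2-SVP in the gas phase wherever nothing else is named, with each barrier counted from the minimum at the reactant end of the path. For the hydrogen shift the calculation gives a barrier of 76.4 kcal/mol in electronic energy above the minimum at the reactant end of the path at ωB97M-V/def2-TZVP//B3LYP-D3(BJ)/def2-SVP in the gas phase. For the step as a whole it gives a reaction energy of 52.4 kcal/mol in electronic energy between the minima at the two ends of the path at ωB97M-V/def2-TZVP//B3LYP-D3(BJ)/def2-SVP in the gas phase.

The guesses can now be taken one at a time. On the height of the climb, the blind forecast of 70.0 kcal/mol for the barrier in electronic energy above the minimum at the reactant end of the path at ωB97M-V/def2-TZVP//B3LYP-D3(BJ)/def2-SVP in the gas phase came out 6.4 kcal/mol too low. On the bond to nitrogen, the blind forecast of 1.22 Å for N8-H4 at the transition state came out 0.04 Å too long, which counts as a hit. On the bond to carbon, the forecast of 1.40 Å for C4-H4 came out 0.01 Å too long, which counts as a hit. On where the saddle point lies along the path, the blind forecast that the transition state would be late holds: the saddle point is late.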